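Start at the reacting atoms, as drawn: `CC(C)/[N:4]=[CH:2]/[O:9][C:5](C)=O>>CC(C)[N:4]([C:5](C)=O)[CH:2]=[O:9]`. The step drawn here, read from left to right, is a Mumm rearrangement. The reactant is an open chain. N4 carries an isopropyl group and a double bond to C2. C2 carries one hydrogen and O9, and O9 is joined by a single bond to the acetyl carbon C5. C5 bears a methyl group and an unlabelled carbonyl oxygen. Along that chain C5 stands three bonds from N4. The product is an imide: N4 carries the isopropyl group, the acetyl group through C5 and the formyl group through C2, whose oxygen is O9. N4-C5 forms and O9-C5 breaks. C2-O9 rises to a double bond, and C2-N4 drops to a single bond. Every barrier here is an electronic energy at B3LYP-D3(BJ)/def2-SVP; every barrier is taken from the reactant at its lowest located minimum; nothing was optimised in a solvent model: the gas-phase geometries are kept, and the energy in such a model is computed on them as they are. The barrier of this step is 22.7 kcal/mol in a conductor-like polarizable continuum model of acetonitrile, 22.2 kcal/mol in the SMD (solvation model based on density) continuum model of acetonitrile, a shift of -0.5 kcal/mol with the change of model. With 155 steps of this class counted, eight of ten shifts lie from -0.8 kcal/mol to -0.3 kcal/mol, around a median of -0.5 kcal/mol; this step belongs to those counted and lies within that span. Turning to a further step of this class, its barrier in the conductor-like model of acetonitrile less 0.5 kcal/mol stands for the one in the SMD model of acetonitrile; the margin on that is 0.3 kcal/mol (so far does the span reach from its median); the margin speaks of the shift alone and leaves open whether either model is right; with 0.3 kcal/mol of margin on 0.5 kcal/mol, eight cases of ten share the sign of the shift, while its size runs from -0.8 kcal/mol to -0.3 kcal/mol. For the step at hand, 22.7 kcal/mol less 0.5 kcal/mol gives 22.2 kcal/mol, the very value computed in the SMD model of acetonitrile, to the tenth; the barrier in the conductor-like model of acetonitrile, left as it is, lies 0.5 kcal/mol from the value computed in the SMD model of acetonitrile.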